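`O=[C:2]1[CH:6]=[C:4](F)[C@H:1]1Cl`

C2-C1 has to break, and it is the one bond in the drawing that goes entirely. The other changes are changes of order: C2-C6 rises to a double bond, C4-C1 rises to a double bond, and C6-C4 drops to a single bond. What has to be known about the start? `O=[C:2]1[CH:6]=[C:4](F)[C@H:1]1Cl` is a four-membered ring with the atoms C2, C6, C4 and C1 in that sequence. C2 carries the carbonyl oxygen, C4 carries the fluorine, and C1 carries the chlorine and a hydrogen. C2 and C1 are neighbours in the ring. Cutting the bond between them leaves an open chain of four carbons, with C2 at one end and C1 at the other.

Where, then, is the fork? It lies at the new double bond between C4 and C1, which can come out with two arrangements of its groups, and the two products are different molecules. One path goes by the name E-alkene: `O=[C:2]1[CH:6]=[C:4](F)[C@H:1]1Cl>>O=[C:2]=[CH:6]/[C:4](F)=[CH:1]\Cl`. The other goes by the name Z-alkene: `O=[C:2]1[CH:6]=[C:4](F)[C@H:1]1Cl>>O=[C:2]=[CH:6]/[C:4](F)=[CH:1]/Cl`. Both carry the same list of bond changes. Four things stay open. How long is C2-C1 at each transition state? How much of its bond order has gone by then? How high is each barrier? Do the two products differ in energy?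

Any talk of how far a bond has travelled needs a definition, and here the bond orders are of Wiberg's kind, in the IAO basis, at B3LYP-D3(BJ)/def2-SVP. Begin with the E-alkene path. The optimised saddle point has C2-C1 measuring 2.15 Å at the E-alkene transition state, and C2-C1 has made 61% of its change in bond order. Turn now to the Z-alkene path. Its saddle point has C2-C1 measuring 2.11 Å at the Z-alkene transition state, and C2-C1 has made 58% of its change in bond order.

Height is the next thing to know. What follows is electronic energy at ωB97M-V/def2-TZVP on geometries from B3LYP-D3(BJ)/def2-SVP in the gas phase wherever nothing else is named, with each barrier counted from the reactant at its lowest located minimum. How do the two paths stand on that scale? From the Z-alkene path to the E-alkene path the barrier in electronic energy above the reactant at its lowest located minimum at ωB97M-V/def2-TZVP//B3LYP-D3(BJ)/def2-SVP in the gas phase goes up by 7.3 kcal/mol, from 23.0 kcal/mol to 30.3 kcal/mol. With both barriers in view, the Z-alkene path is favoured over the E-alkene path, of the paths computed.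

What separates the two saddle points? A sceptic starts with the breaking bond: C2-C1 at the Z-alkene transition state, 2.11 Å, is shorter than that bond at the E-alkene transition state, 2.15 Å. Does the bond order tell the two apart as well? The share of its change in bond order that C2-C1 has made at the Z-alkene transition state, 58%, and that at the E-alkene transition state, 61%, are about the same. Where does each saddle point stand on the way from reactant to product? The Z-alkene transition state is central, and the E-alkene transition state is late.

The products still have to be checked against each other. The reaction energy in electronic energy between the separate, relaxed molecules of the two sides at ωB97M-V/def2-TZVP//B3LYP-D3(BJ)/def2-SVP in the gas phase on the E-alkene path, -2.7 kcal/mol, is lower than that on the Z-alkene path, -1.4 kcal/mol. One question remains: how far does the gap hang on the method? A second pair of barriers stands beside the first: the barrier in electronic energy above the reactant at its lowest located minimum at B3LYP-D3(BJ)/def2-SVP in the gas phase on the Z-alkene path, 19.8 kcal/mol, is lower than that on the E-alkene path, 27.4 kcal/mol.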